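`C[C:3](=O)[N:2](N)[CH2:9]CN`

The ring in which the bonds change holds four atoms at the saddle point: N2, C3, H9 and C9. The step that passes through it is `C[C:3](=O)[N:2](N)[CH2:9]CN>>NC/[CH:9]=[N:2]\N.C[CH:3]=O`.

What do the drawn structures say about the bonds? On the left, C3 is the carbonyl carbon of the acetyl group on N2. N2 also carries an amino group and the chain through C9, and C9 bears H9 and a methylene end with its own amino group. On the right, the former H9 stands on C3, and N2 is doubly bonded to C9. So C3-H9 forms, C9-H9 breaks, N2-C3 breaks, and C9-N2 rises to a double bond. One molecule comes apart into `NC/C=N\N` and `CC=O`.

Where do the structures of the path come from? The saddle point and the minima on both sides were optimised at B3LYP-D3(BJ)/def2-SVP, and each other level below is a single point on those structures. Two questions stay open: how high is this barrier, and how far does the number differ from level to level?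

What does the geometry's own level give? The level is B3LYP-D3(BJ)/def2-SVP in the gas phase and the energies are given in electronic energy, unless something else is named; a barrier is counted from the minimum at the reactant end of the path. The calculation finds an 80.7 kcal/mol barrier in electronic energy above the minimum at the reactant end of the path at B3LYP-D3(BJ)/def2-SVP in the gas phase. Between the two ends of the path it has a reaction energy of 27.8 kcal/mol in electronic energy between the minima at the two ends of the path at B3LYP-D3(BJ)/def2-SVP in the gas phase.

What remains when the dispersion term is taken away and the basis set stays? On those geometries the calculation comes to an 81.2 kcal/mol barrier in electronic energy above the minimum at the reactant end of the path at B3LYP/def2-SVP//B3LYP-D3(BJ)/def2-SVP in the gas phase. For the two ends of the path there is a reaction energy of 27.7 kcal/mol in electronic energy between the minima at the two ends of the path at B3LYP/def2-SVP//B3LYP-D3(BJ)/def2-SVP in the gas phase. At B3LYP-D3(BJ)/def2-SVP, in electronic energy, the D3(BJ) dispersion term moves the barrier, counted from the minimum at the reactant end of the path, by 0.5 kcal/mol, which counts as about the same.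

What do a different functional and a different basis set give on these structures? On the same geometries the result is an 80.7 kcal/mol barrier in electronic energy above the minimum at the reactant end of the path at M06-2X/def2-TZVP//B3LYP-D3(BJ)/def2-SVP in the gas phase. Its figure for the two ends of the path is a reaction energy of 27.4 kcal/mol in electronic energy between the minima at the two ends of the path at M06-2X/def2-TZVP//B3LYP-D3(BJ)/def2-SVP in the gas phase. Going from B3LYP-D3(BJ)/def2-SVP to M06-2X/def2-TZVP//B3LYP-D3(BJ)/def2-SVP, in electronic energy in the gas phase, moves the barrier, counted from the minimum at the reactant end of the path, by 0.0 kcal/mol, which counts as about the same.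

One more functional remains, on that same basis set. What does it give? On those geometries the next result is an 80.4 kcal/mol barrier in electronic energy above the minimum at the reactant end of the path at ωB97M-V/def2-TZVP//B3LYP-D3(BJ)/def2-SVP in the gas phase. The two ends of the path stand apart by a reaction energy of 27.4 kcal/mol in electronic energy between the minima at the two ends of the path at ωB97M-V/def2-TZVP//B3LYP-D3(BJ)/def2-SVP in the gas phase. Going from B3LYP-D3(BJ)/def2-SVP to ωB97M-V/def2-TZVP//B3LYP-D3(BJ)/def2-SVP, in electronic energy in the gas phase, moves the barrier, counted from the minimum at the reactant end of the path, by 0.3 kcal/mol, which counts as about the same.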